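Start with what the drawn structures show. In `C[C:5](C)=[S+:3][O-:1]` the three atoms that matter run C5, S3, O1: C5 carries two methyl groups and a double bond to S3, and O1 sits on S3 with a negative formal charge, against the positive one on sulfur. In `[CH:8]#[C:9]c1cccc([N+](=O)[O-])c1` the working part is the triple bond. C8 at its end carries only a hydrogen, while C9 carries the aryl ring, which has a nitro group in the meta position. So one partner offers a carbon end and an oxygen end, the other a bare end and a substituted end, and two ways of joining them are open.

On the substituted carbon at oxygen path, C5-C8 and O1-C9 form, and the product is `CC1(C)C=C(c2cccc([N+](=O)[O-])c2)OS1`. The whole change reads `C[C:5](C)=[S+:3][O-:1].O=[N+]([O-])c1cccc([C:9]#[CH:8])c1>>C[C:5]1(C)[S:3][O:1][C:9](c2cccc([N+](=O)[O-])c2)=[CH:8]1`. On the substituted carbon at carbon path, C5-C9 and O1-C8 form, and the product is `CC1(C)SOC=C1c1cccc([N+](=O)[O-])c1`, by `C[C:5](C)=[S+:3][O-:1].O=[N+]([O-])c1cccc([C:9]#[CH:8])c1>>C[C:5]1(C)[S:3][O:1][CH:8]=[C:9]1c1cccc([N+](=O)[O-])c1`. Either way a ring of five atoms closes from C5, S3, O1, C8 and C9, C5-S3 drops to a single bond, and the triple bond C8-C9 ends up as the ring double bond. What separates the two products is where the aryl ring lands: on the carbon next to oxygen in one, and on the carbon next to the dimethyl carbon in the other.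

The forecaster reasoned, probably mistakenly, that the two methyl groups would make C5 the nucleophilic end of the sulfur partner; that end is more likely the oxygen. It thought that the empty orbital of the alkyne would be largest at C8, and that attack should land there. On those premises, the forecaster argued that pairing C5 with C8 would give the better overlap. It reasoned that the two methyl groups on C5 would get in the way of the aryl ring at C9, and that the bare C8 would offer no such trouble. The forecaster expected that the substituted carbon at oxygen path would have the lower barrier.

For the energies, the level is ωB97M-V/def2-TZVP//B3LYP-D3(BJ)/def2-SVP in the gas phase and the energies are given in electronic energy, unless something else is named; a barrier is counted from the separated molecules. On the two paths, the blind forecast that the substituted carbon at oxygen path would have the lower barrier does not hold: the barrier in electronic energy above the separated molecules at ωB97M-V/def2-TZVP//B3LYP-D3(BJ)/def2-SVP in the gas phase on the substituted carbon at oxygen path, 23.0 kcal/mol, and that on the substituted carbon at carbon path, 23.0 kcal/mol, are about the same.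

Now to the structures at the top of each path, and how far the new bonds have come there. Bond orders are Wiberg bond orders in the IAO basis, at B3LYP-D3(BJ)/def2-SVP. The optimised structure has lengths of 2.06 Å for C5-C8 and 2.46 Å for O1-C9 at the transition state of the substituted carbon at oxygen path. C5-C8 is further along than O1-C9 at the transition state of the substituted carbon at oxygen path. On average the two forming bonds stand at 30% of their change in bond order at the transition state of the substituted carbon at oxygen path.

The pairs are swapped on the other route: C5 goes with C9 and O1 with C8. The saddle point on the substituted carbon at carbon path shows lengths of 2.52 Å for C5-C9 and 1.86 Å for O1-C8 at the transition state of the substituted carbon at carbon path. On average the two forming bonds stand at 32% of their change in bond order.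

What about the gap between the two barriers? The barrier in electronic energy above the separated molecules at ωB97M-V/def2-TZVP//B3LYP-D3(BJ)/def2-SVP in the gas phase of the substituted carbon at carbon path and that of the substituted carbon at oxygen path lie 0.0 kcal/mol apart, which counts as about the same. The substituted carbon at oxygen path and the substituted carbon at carbon path lie too close to name a winner.

How do the two saddle points compare in the progress of their new bonds? The mean share of their change in bond order that the two forming bonds have made at the transition state of the substituted carbon at oxygen path, 30%, and that at the transition state of the substituted carbon at carbon path, 32%, are about the same. And how evenly do the two new bonds share the work? The synchronicity at the transition state of the substituted carbon at oxygen path, 0.59, is smaller than that at the transition state of the substituted carbon at carbon path, 0.73. Where on the path do the saddle points sit? The transition state is early in both paths.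

The two products are different rings, so their energies are worth a look as well. The reaction energy in electronic energy between the separate, relaxed molecules of the two sides at ωB97M-V/def2-TZVP//B3LYP-D3(BJ)/def2-SVP in the gas phase on the substituted carbon at oxygen path, -49.5 kcal/mol, is lower than that on the substituted carbon at carbon path, -46.1 kcal/mol.

One more pair of barriers remains to set beside these. One route has a barrier on the substituted carbon at oxygen path of 12.4 kcal/mol in electronic energy above the separated molecules at B3LYP-D3(BJ)/def2-SVP in the gas phase. The other has a barrier on the substituted carbon at carbon path of 11.4 kcal/mol in electronic energy above the separated molecules at B3LYP-D3(BJ)/def2-SVP in the gas phase.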